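Start with what is drawn. `COC(=O)[C:3]1=[C:4](c2ccccn2)[N:10](C)[C:1](=[O:7])[C:6]1=[O:8]` is a ring with two neighbouring carbonyl groups at C1 and C6, a methyl group on N10, the methyl ester on C3 and a 2-pyridyl group on C4. The step in question throws out the C1 carbonyl as carbon monoxide: `COC(=O)[C:3]1=[C:4](c2ccccn2)[N:10](C)[C:1](=[O:7])[C:6]1=[O:8]>>COC(=O)[C:3](/[C:4](c1ccccn1)=[N:10]/C)=[C:6]=[O:8].[C-:1]#[O+:7]`. N10-C1 and C1-C6 break, and the ring opens to a chain. C1-O7 rises to a triple bond, N10-C4 rises to a double bond, C3-C4 drops to a single bond and C6-C3 rises to a double bond, so C6 ends as a ketene carbon.

The partner compound, `COC(=O)[C:3]1=[C:4](C(F)(F)F)[N:10](C)[C:1](=[O:7])[C:6]1=O`, is the same ring with a trifluoromethyl group on C4 in place of the 2-pyridyl group. The varied group sits outside the two breaking bonds. C4 keeps all its neighbours, and it is the atom joined to N10.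

The forecaster reasoned that N10 would push its lone pair toward C4 while C1 departs. C4 would then become electron-poor on the way to the product. A 2-pyridyl ring should spread that polarization over its own atoms and should ease the transition state. A trifluoromethyl group should offer no such help and should resist positive character at C4. The forecaster expected the 2-pyridyl member to have the lower barrier. The forecaster guessed a size for that gap as well.

Energies are given in electronic energy at ωB97M-V/def2-TZVP//B3LYP-D3(BJ)/def2-SVP in the gas phase, unless something else is named, and a barrier is counted from the reactant at its lowest located minimum. The order of the two members: the blind forecast that the 2-pyridyl member would have the lower barrier does not hold: the barrier in electronic energy above the reactant at its lowest located minimum at ωB97M-V/def2-TZVP//B3LYP-D3(BJ)/def2-SVP in the gas phase for the 2-pyridyl member, 43.3 kcal/mol, is higher than that for the trifluoromethyl member, 41.1 kcal/mol. The blind forecast of 2.5 kcal/mol for the gap by which the 2-pyridyl member would lie below the other, both barriers taken in electronic energy above the reactant at its lowest located minimum at ωB97M-V/def2-TZVP//B3LYP-D3(BJ)/def2-SVP in the gas phase, came out 4.7 kcal/mol too large. In the calculation, the barrier in electronic energy above the reactant at its lowest located minimum at ωB97M-V/def2-TZVP//B3LYP-D3(BJ)/def2-SVP in the gas phase of the 2-pyridyl member lies 2.2 kcal/mol above that of the trifluoromethyl member. The geometry's own level has a pair of barriers as well: the barrier in electronic energy above the reactant at its lowest located minimum at B3LYP-D3(BJ)/def2-SVP in the gas phase for the trifluoromethyl member, 43.3 kcal/mol, is lower than that for the 2-pyridyl member, 46.7 kcal/mol.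

Now to the transition state of each member. The charges are IAO charges and the bond orders are of Wiberg's kind, in the IAO basis, at B3LYP-D3(BJ)/def2-SVP. N10 is joined to C4. The bond to ask about is N10-C1. The two members are about the same in the share of its change in bond order that N10-C1 has made and the charge on N10, all at the transition state. The other bond that breaks is C1-C6. The share of its change in bond order that C1-C6 has made at the transition state of the 2-pyridyl member, 74%, is larger than that at the transition state of the trifluoromethyl member, 65%. The carbon that leaves the ring is C1. The charge on C1 at the transition state of the 2-pyridyl member, 0.17 e, is more negative than that at the transition state of the trifluoromethyl member, 0.22 e. Its neighbour C6 stays behind as the ketene carbon. The optimised structures have a charge of 0.46 e on C6 at the transition state of the 2-pyridyl member, beside a charge of 0.44 e on C6 at the transition state of the trifluoromethyl member.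

Where on the path do these structures sit? The transition state is late in both members. Each step ends at an open chain plus carbon monoxide, and the reaction energy in electronic energy between the separate, relaxed molecules of the two sides at ωB97M-V/def2-TZVP//B3LYP-D3(BJ)/def2-SVP in the gas phase for the trifluoromethyl member, 24.4 kcal/mol, is lower than that for the 2-pyridyl member, 30.1 kcal/mol.

Does the charge on C1 at the transition state go along with the barrier in this pair?

In this pair the lower barrier in electronic energy above the reactant at its lowest located minimum at ωB97M-V/def2-TZVP//B3LYP-D3(BJ)/def2-SVP in the gas phase goes with the more positive charge on C1 at the transition state.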